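The forecaster had the two structures, the bonds that change, the level and the medium to go on, and it saw no number of the calculation. Partner A is `C/[N:1]=[N+:8](/C)[O-:2]`, which bears N1, O2 and N8, and partner B is `[CH2:6]=[CH:5]C`, which bears C5 and C6. In partner A, N1 is double-bonded to N8, and N8 carries a formal positive charge and also O2, with its formal negative charge. Each nitrogen bears a methyl group. In partner B, C5 bears a methyl group and C6 is the methylene end of the double bond. N1-C6 and O2-C5 are the two new bonds, and they close a ring of five atoms: N1, N8, O2, C5 and C6.

How hard should the step be? The forecaster judged that the nitrogen-nitrogen double bond was strong and stabilised by the adjacent oxygen. It reasoned that the alkene was unactivated. Both partners were expected to be reluctant, and the forecaster inferred the height of the barrier from that reluctance.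

Where should the two new bonds stand at the transition state? The forecaster reasoned that N1-C6 at the unsubstituted terminal carbon should be the shorter, and that O2-C5 at the methyl-bearing carbon should be the longer.

And where on the path should that transition state lie? The forecaster reasoned that a difficult step should have it near the middle, neither clearly early nor clearly late.

In the calculation the transition state is endo, with the reacting atoms in a ring of five atoms. Start with the nitrogen end of the new ring. The optimised structure has N1-C6 measuring 2.06 Å at the transition state, and the forecast of 2.10 Å for N1-C6 is 0.04 Å longer than the calculated value and counts as a hit. At the oxygen end stands O2-C5 measuring 2.01 Å; the forecast of 2.25 Å for O2-C5 is 0.24 Å longer than the calculated value. For scale, the product has N1-C6 measuring 1.46 Å at the product end of the path and O2-C5 measuring 1.43 Å.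

Charges are IAO charges and bond orders are Wiberg bond orders in the IAO basis, at B3LYP-D3(BJ)/def2-SVP. How far have the bonds come at the transition state? The structure carries N1-C6 with a bond order of 0.46 at the transition state and O2-C5 with a bond order of 0.42. Inside the two partners stand N1-N8 with a bond order of 1.30, C6-C5 with a bond order of 1.43 and N8-O2 with a bond order of 1.20. The two forming bonds have made 45% of their change in bond order on average, and the calculation puts a synchronicity of 0.97 at the transition state. Along the path the bonds change in one stage. The blind forecast that the transition state would be central holds: this is a central transition state.

What does the climb cost? What follows is electronic energy with zero-point energy at ωB97M-V/def2-TZVP on geometries from B3LYP-D3(BJ)/def2-SVP in the gas phase wherever nothing else is named, with each barrier counted from the complex of the two partners. Between the partners, the gap from the HOMO of partner A to the LUMO of partner B at B3LYP-D3(BJ)/def2-SVP, 7.5 eV, is larger than the gap from the HOMO of partner B to the LUMO of partner A at B3LYP-D3(BJ)/def2-SVP, 5.9 eV. On the charge side, partner A has taken up 0.09 e of charge at the transition state. In the split of the climb, the 28.6 kcal/mol of electronic energy to distort partner A, the 12.1 kcal/mol of electronic energy to distort partner B and the electronic interaction energy of -17.1 kcal/mol between them add up to the barrier of 23.6 kcal/mol in electronic energy above the separated molecules at B3LYP-D3(BJ)/def2-SVP in the gas phase. The step as a whole has a reaction energy of -10.5 kcal/mol in electronic energy with zero-point energy between the minima at the two ends of the path at ωB97M-V/def2-TZVP//B3LYP-D3(BJ)/def2-SVP in the gas phase. For the climb itself the calculation arrives at a barrier in electronic energy with zero-point energy above the complex of the two partners at ωB97M-V/def2-TZVP//B3LYP-D3(BJ)/def2-SVP in the gas phase that comes to 33.9 kcal/mol. The blind forecast of 30.0 kcal/mol for the barrier in electronic energy with zero-point energy above the complex of the two partners at ωB97M-V/def2-TZVP//B3LYP-D3(BJ)/def2-SVP in the gas phase lies 3.9 kcal/mol under the calculated value.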